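Which groups sit at the reacting atoms of `N[C@H:8]1[CH:6]=[CH:2][CH2:9]1>>N/[CH:8]=[CH:6]\[CH:2]=[CH2:9]`? C8 carries an amino group and one hydrogen, and it is the one ring carbon with a group other than hydrogen. C9 is a methylene carbon, joined to C8 on one side and to C2 on the other. C6 and C2 carry one hydrogen each.

The step drawn here, read from left to right, is an electrocyclic ring opening of a cyclobutene.

What is the reactant as drawn? It is a carbocycle of four atoms, C8, C6, C2 and C9, with one double bond in the ring, between C6 and C2. The two saturated ring carbons, C8 and C9, are neighbours. C8 is a stereocentre, drawn with one defined configuration, and the molecule has no other. The nitrogen is bonded to C8 and to two hydrogens.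

Which bonds change? C8-C9 breaks, and this is the ring bond opposite C6-C2. C8-C6 rises to a double bond, C2-C9 rises to a double bond, and C6-C2 drops to a single bond. One bond breaks and no bond forms between atoms that were unbonded. The bond from C8 to nitrogen is the same on both sides of the arrow, and no hydrogen changes its carbon. Neither side carries a formal charge, and the two molecules are isomers.

What is new in the product? The ring is gone, and an open chain of two conjugated double bonds stands in its place. C8 now bears the amino group on a double bond, with its stereocentre lost, and C9 is a methylene end. As drawn, the amino group and C2 stand cis across the C8-C6 double bond.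

Both barriers are electronic energies in the gas phase, counted from the reactant at its lowest located minimum, on geometries from B3LYP-D3(BJ)/def2-SVP. This step's barrier is 36.0 kcal/mol at B3LYP-D3(BJ)/def2-SVP and 35.1 kcal/mol at B3LYP-D3(BJ)/def2-TZVP: it moves by -0.9 kcal/mol. The 208 steps of its class computed alike show -2.1 kcal/mol in the median for that change, eight of ten between -2.4 kcal/mol and -1.6 kcal/mol: this step lies over the upper end of that span. For a next step of this class computed alike: add the class's median to the barrier at B3LYP-D3(BJ)/def2-SVP and allow for 0.5 kcal/mol: so near the sum came to the barrier at B3LYP-D3(BJ)/def2-TZVP in eight of ten or more of these steps. For this step the sum did not come within the allowance: 33.9 kcal/mol, 1.2 kcal/mol from its barrier at B3LYP-D3(BJ)/def2-TZVP.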